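`C[C:2](=O)[NH:1][C:6](O)=[O:4]`

Making C2-O4 and breaking N1-C2 are the central bond changes in `C[C:2](=O)[NH:1][C:6](O)=[O:4]>>[H]/[N:1]=[C:6](\O)[O:4][C:2](C)=O`: what is this step, and where does its barrier stand among steps of its class? The class of this step gathers steps that start from one molecule, drawn from two public data sets and recomputed alike, in each of which, as here, a carbon-oxygen bond forms, a carbon-nitrogen bond breaks, a carbon-nitrogen single bond becomes a double bond and a carbon-oxygen double bond becomes a single bond. In the steps of one class the same bonds change and the same ones share an atom; the members have at most 10 non-hydrogen atoms. The reactant is an open chain that runs through C2, N1 and C6. N1 carries one hydrogen and stands between two carbonyl carbons. C2 is the acetyl carbon: besides its bond to N1, it bears a methyl group and a doubly bonded oxygen of its own. C6 is the carbon of a carbamic acid group: it bears a hydroxyl group and the doubly bonded O4. The step carries the acetyl group from N1 to O4: C2-O4 forms and N1-C2 breaks in the same step, while N1-C6 rises to a double bond and C6-O4 drops to a single bond. At the saddle point the reacting atoms N1, C2, O4 and C6 form a ring of four atoms. In the product O4 links C6 to the acetyl carbon C2, N1 bears its hydrogen and a double bond to C6, and C6 bears the hydroxyl group, N1 and O4. Barriers from the minimum at the reactant end of the path, in electronic energy, in the gas phase, on geometries optimised at B3LYP-D3(BJ)/def2-SVP. Between M06-2X/def2-TZVP and ωB97M-V/def2-TZVP this step's barrier moves by -1.8 kcal/mol: from 47.8 kcal/mol to 46.0 kcal/mol. For that change the class's median is -2.3 kcal/mol over 122 steps computed alike; eight of ten lie between -3.6 kcal/mol and -1.6 kcal/mol; this step lies inside that span. For a next step computed alike expect the barrier at ωB97M-V/def2-TZVP within 1.3 kcal/mol of its barrier at M06-2X/def2-TZVP plus the class's median: of the steps counted, eight of ten or more bear that out. Left as it stands, this step's 47.8 kcal/mol at M06-2X/def2-TZVP lies 1.8 kcal/mol from its barrier at ωB97M-V/def2-TZVP; once the median is added the distance is 0.5 kcal/mol (the sum: 45.5 kcal/mol): within the allowance. The 122 steps counted include this step.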